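Let us start with what stands on the board. One partner is `C[C:9](C)=[S+:7][O-:3]`: C9 carries two methyl groups and is double-bonded to S7, S7 bears the formal positive charge, and O3, attached to S7, bears the formal negative charge. The other partner is `C[C:2]#[C:4]C(F)(F)F`: C2 and C4 are the two ends of a triple bond, C2 carries a methyl group and C4 carries a trifluoromethyl group. The two ends of that triple bond therefore differ in what they carry.

Written as one line, the step is `C[C:9](C)=[S+:7][O-:3].C[C:2]#[C:4]C(F)(F)F>>C[C:9]1(C)[S:7][O:3][C:4](C(F)(F)F)=[C:2]1C`.

The step drawn here, read from left to right, is a 1,3-dipolar cycloaddition of a sulfine (a thiocarbonyl oxide) to an alkyne.

Let us read the two sides against each other. On the right, C9 is bonded to C2 and O3 is bonded to C4, and neither link exists on the left. That gives us two new bonds, C9-C2 and O3-C4. C9-S7 drops to a single bond. The triple bond between C2 and C4 appears as a double bond on the right. The formal charges on S7 and O3 are gone from the drawing. The product as drawn is a five-membered ring. The drawing also tells us which end goes where: the methyl-bearing C2 is joined to C9, which keeps its two methyl groups, and the trifluoromethyl-bearing C4 is joined to O3.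

Now we have three open questions. Where along the path does the transition state lie? How high is it? Do the two new bonds change together or one after the other?

We need two conventions on the board before we go on. Energies are given in electronic energy at B3LYP-D3(BJ)/def2-SVP in the gas phase, unless something else is named, and a barrier is counted from the complex of the two partners. For the bonds, bond orders are Wiberg bond orders in the IAO basis.

We take the position of the transition state now. The transition state comes at 41% of the stretch of the path in which the bonds change. Judged by how far the bond changes have come, the transition state is early. As for the profile, the path has a single stage.

How high is the top? The calculation finds a barrier of 20.7 kcal/mol in electronic energy above the complex of the two partners at B3LYP-D3(BJ)/def2-SVP in the gas phase. Beside it we write a barrier of 27.7 kcal/mol in electronic energy above the complex of the two partners at ωB97M-V/def2-TZVP//B3LYP-D3(BJ)/def2-SVP in the gas phase.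

Now we turn to the atoms themselves. We watch two distances, the one between C9 and C2 and the one between O3 and C4, each the site of a new bond, and we keep the energy in view as well.

At 50% of the stretch of the path in which the bonds change the electronic energy at B3LYP-D3(BJ)/def2-SVP in the gas phase is 19.4 kcal/mol above the complex of the two partners, with C9-C2 at 2.24 Å (bond order 0.42), O3-C4 at 1.93 Å (0.46).

What about the order of the two new bonds? C9-C2 reaches half of its change at 55% of the stretch of the path in which the bonds change, and O3-C4 reaches half of its change at 55% of that stretch.

The same two distances and their bond orders are what we look at next, along with the energy.

At 100% of the stretch of the path in which the bonds change the electronic energy at B3LYP-D3(BJ)/def2-SVP in the gas phase is 29.9 kcal/mol below the complex of the two partners, with C9-C2 at 1.66 Å (bond order 0.92), O3-C4 at 1.41 Å (1.00). The point at 100% of that stretch is not the path's end: its energy stands 20.4 kcal/mol above the minimum at the product end of the path. The step has a reaction energy in electronic energy between the minima at the two ends of the path at B3LYP-D3(BJ)/def2-SVP in the gas phase that comes to -50.3 kcal/mol. The def2-SVP basis is too small for the bonds of oxidised sulfur. B3LYP-D3(BJ)/def2-SVP puts this step's reaction energy too low: on the same geometries ωB97M-V/def2-TZVP gives -42.8 kcal/mol.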